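`CC(C)[C@:8](c1cccnc1)([C:6](=[O:5])[O-:1])[N+:4](=O)[O-:9]`

Let us start at C8 on the board. It carries four groups: an isopropyl group, a pyridine ring, the nitro group through N4, and the carboxylate carbon C6 with its oxygens O5 and O1. The formal negative charge of that carboxylate is drawn on O1. The ring has six atoms, one of them nitrogen. The step we are looking at is `CC(C)[C@:8](c1cccnc1)([C:6](=[O:5])[O-:1])[N+:4](=O)[O-:9]>>CC(C)[C:8](c1cccnc1)=[N+:4]([O-])[O-:9].[C:6](=[O:5])=[O:1]`. As drawn, from left to right, this step is a loss of carbon dioxide from a nitroacetate anion. Reading the two sides, C6-C8 breaks, O1-C6 rises to a double bond and C8-N4 rises to a double bond. N4 then carries two formally negative oxygens. The left side has one net negative charge, and the organic product on the right has it too, beside neutral carbon dioxide.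

What would we say from the drawing alone? The forecaster reasoned that the electron pair of C6-C8 would stay on C8 and pass into the nitro group. The forecaster thought the pyridine ring should add further stabilization to the forming anion. The forecaster expected a barrier below what a plain aliphatic carboxylate would need. The forecaster expected a downhill step in electronic energy, because a delocalized anion plus carbon dioxide should outweigh a localized carboxylate.

How high is the climb, and from which zero do we count it? The level is ωB97M-V/def2-TZVP//B3LYP-D3(BJ)/ma-def2-SVP (with p functions on hydrogen) in a conductor-like polarizable continuum model of water, the energies are given in electronic energy and a barrier is counted from the reactant at its lowest located minimum, unless something else is named; the geometries were optimised in that medium too. The calculation gives a barrier of 13.7 kcal/mol at ωB97M-V/def2-TZVP//B3LYP-D3(BJ)/ma-def2-SVP (with p functions on hydrogen) in a conductor-like polarizable continuum model of water, in electronic energy, above the reactant at its lowest located minimum. On the height of the climb, the blind forecast of 17.0 kcal/mol for the barrier in electronic energy above the reactant at its lowest located minimum at ωB97M-V/def2-TZVP//B3LYP-D3(BJ)/ma-def2-SVP (with p functions on hydrogen) in a conductor-like polarizable continuum model of water was 3.3 kcal/mol too high. The path has its own starting point, and from there we count a barrier of 13.7 kcal/mol at ωB97M-V/def2-TZVP//B3LYP-D3(BJ)/ma-def2-SVP (with p functions on hydrogen) in a conductor-like polarizable continuum model of water, in electronic energy, above the minimum at the reactant end of the path.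

What does the same saddle point give under other methods? Keeping the structures of the saddle point and of the minima on both sides as B3LYP-D3(BJ)/ma-def2-SVP (with p functions on hydrogen) gave them, the barrier in electronic energy above the reactant at its lowest located minimum in a conductor-like polarizable continuum model of water is 9.4 kcal/mol at B3LYP-D3(BJ)/ma-def2-SVP (with p functions on hydrogen), 7.4 kcal/mol at B3LYP-D3(BJ)/def2-TZVP, 10.6 kcal/mol at PBE0-D3(BJ)/def2-TZVP, 12.1 kcal/mol at ωB97X-D/def2-TZVP and 13.7 kcal/mol at ωB97M-V/def2-TZVP.

Last on this side of the board, we ask what the surrounding medium does to the climb. Going from the gas phase to a conductor-like polarizable continuum model of dichloromethane at B3LYP-D3(BJ)/ma-def2-SVP (with p functions on hydrogen), both on the geometries optimised in a conductor-like polarizable continuum model of water, in electronic energy, raises the barrier, counted from the reactant at its lowest located minimum, by 4.7 kcal/mol. For the second medium, going from the gas phase to a conductor-like polarizable continuum model of acetonitrile at B3LYP-D3(BJ)/ma-def2-SVP (with p functions on hydrogen), both on the geometries optimised in a conductor-like polarizable continuum model of water, in electronic energy, raises the barrier, counted from the reactant at its lowest located minimum, by 5.3 kcal/mol. And for the third, going from the gas phase to a conductor-like polarizable continuum model of water at B3LYP-D3(BJ)/ma-def2-SVP (with p functions on hydrogen), both on the geometries optimised in a conductor-like polarizable continuum model of water, in electronic energy, raises the barrier, counted from the reactant at its lowest located minimum, by 5.4 kcal/mol.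

Where does the step lead? The path ends with a 5.6 kcal/mol reaction energy at ωB97M-V/def2-TZVP//B3LYP-D3(BJ)/ma-def2-SVP (with p functions on hydrogen) in a conductor-like polarizable continuum model of water, in electronic energy, between the minima at the two ends of the path. We also note a 3.5 kcal/mol reaction energy at B3LYP-D3(BJ)/ma-def2-SVP (with p functions on hydrogen) in a conductor-like polarizable continuum model of water, in electronic energy, between the minima at the two ends of the path. The board also takes a 9.4 kcal/mol reaction energy at ωB97M-V/def2-TZVP//B3LYP-D3(BJ)/ma-def2-SVP (with p functions on hydrogen) in a conductor-like polarizable continuum model of water, in electronic energy, between the separate, relaxed molecules of the two sides. Concerning the balance of the two sides, the blind forecast of -9.0 kcal/mol for the reaction energy in electronic energy between the separate, relaxed molecules of the two sides at ωB97M-V/def2-TZVP//B3LYP-D3(BJ)/ma-def2-SVP (with p functions on hydrogen) in a conductor-like polarizable continuum model of water was 18.4 kcal/mol too low.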